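The 2-furyl member: `C[C:1]#[N+:8][S-:5].O=C/[CH:9]=[CH:2]/c1ccco1>>C[C:1]1=[N:8][S:5][C@@H:2](c2ccco2)[C@@H:9]1C=O`

The ethyl member: `C[C:1]#[N+:8][S-:5].CC/[CH:2]=[CH:9]/C=O>>CC[C@H:2]1[S:5][N:8]=[C:1](C)[C@@H:9]1C=O`

Each of the two reactions drawn here, read from left to right, is a 1,3-dipolar cycloaddition of a nitrile sulfide to an alkene.

The single change between the two structures is the group on C2: the 2-furyl member carries a furan ring there, joined through the ring carbon next to the ring oxygen, and the ethyl member carries a two-carbon chain. C2 is itself a reacting atom, one that gains a bond, and the varied group stands directly on it. Everything else is common to both members. One partner is the nitrile sulfide, drawn with a methyl group on C1, a triple bond C1-N8, a positive charge on N8 and a negative charge on S5. The other partner is a trans alkene with the double bond C9-C2 and an aldehyde group on C9. In each reaction two bonds form, C1-C9 and S5-C2, and no bond is drawn as breaking. C9-C2 drops to a single bond, and C1-N8, triple in the reactant, is drawn double in the product. The furan ring and the ethyl chain take part in no drawn bond change. Each product is a five-membered ring of one sulfur, one nitrogen and three carbons. In it, C1 keeps the methyl group, C9 the aldehyde group and C2 the group that differs.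

Electronic energy and the gas phase hold for every barrier here; for either member a barrier is the height above the separated molecules; the energies at both levels rest on the geometries optimised at B3LYP-D3(BJ)/def2-SVP; no lower barrier is named where the two lie within 1.0 kcal/mol.

At M06-2X/def2-TZVP the calculation gives 7.0 kcal/mol for the 2-furyl member and 5.9 kcal/mol for the ethyl member: the two lie 1.1 kcal/mol apart, and the ethyl member has the lower barrier.

For the 2-furyl member the barrier at ωB97M-V/def2-TZVP is 5.3 kcal/mol, for the ethyl member it is 4.4 kcal/mol; with 0.9 kcal/mol between the two, the barriers are too close to call.

From M06-2X/def2-TZVP to ωB97M-V/def2-TZVP the 2-furyl member's barrier moves by -1.7 kcal/mol and the ethyl member's by -1.5 kcal/mol; the gap, the ethyl member's barrier less the 2-furyl member's, goes from -1.1 kcal/mol to -0.9 kcal/mol: a move of 0.2 kcal/mol.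

Over 1,039 counted pairs, made of 586 reactions of this class, a gap moves by 0.3 kcal/mol in the median where a barrier moves by 1.3 kcal/mol (sizes alone), and by 0.5 kcal/mol or less in eight pairs of ten; the order that is called at M06-2X/def2-TZVP, in 696 pairs, stands at ωB97M-V/def2-TZVP in 641, is turned round in none and is too close to call in 55; this pair is among those counted.

With a further pair of the class in view, the estimate of the gap at ωB97M-V/def2-TZVP is the gap at M06-2X/def2-TZVP, to within 0.5 kcal/mol in eight cases of ten; the barriers themselves move at least twice as far: 1.3 kcal/mol in the median against 0.3 kcal/mol; these numbers are on the change of level alone, not on how true either level is.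

The gap of this pair moves by 0.2 kcal/mol, which lies within the 0.5 kcal/mol of eight in ten; and the order that is called at M06-2X/def2-TZVP cannot be called at ωB97M-V/def2-TZVP.

How often such an estimate holds was counted on some computed cases of the class; for further cases it may hold less often.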